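`Fc1ccc([C:7]#[N+:1][CH2-:9])cc1.c1ccc([C:6]#[CH:8])nc1>>Fc1ccc([C:7]2=[N:1][CH2:9][CH:8]=[C:6]2c2ccccn2)cc1`

`Fc1ccc([C:7]#[N+:1][CH2-:9])cc1.Fc1ccc([C:6]#[CH:8])cc1>>Fc1ccc([C:7]2=[N:1][CH2:9][CH:8]=[C:6]2c2ccc(F)cc2)cc1`

Taken from left to right as drawn, the one reaction is a 1,3-dipolar cycloaddition of a nitrile ylide to an alkyne and so is the other.

Both the 2-pyridyl member and the 4-fluorophenyl member have the same nitrile ylide on the left-hand side, `Fc1ccc([C:7]#[N+:1][CH2-:9])cc1`, with a 4-fluorophenyl ring on C7, N1 in the middle and a methylene end at C9. The other left-hand partner is a terminal alkyne in each case, with a hydrogen on C8 and a ring on C6: `[CH:8]#[C:6]c1ccccn1` in the 2-pyridyl member and `[CH:8]#[C:6]c1ccc(F)cc1` in the 4-fluorophenyl member. The right-hand side holds one molecule, `Fc1ccc([C:7]2=[N:1][CH2:9][CH:8]=[C:6]2c2ccccn2)cc1` in the 2-pyridyl member and `Fc1ccc([C:6]2=[CH:8][CH2:9][N:1]=[C:7]2c2ccc(F)cc2)cc1` in the 4-fluorophenyl member, each with a five-membered ring made up of C7, N1, C9, C8 and C6. The change is the same in both reactions. C7-C6 forms and C9-C8 forms. C6-C8 drops from a triple to a double bond, the carbon-nitrogen triple bond of the ylide is a double bond in the ring, and the formal charges on N1 and C9 are gone.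

The one group that is changed is the ring on C6: 2-pyridyl in one member, 4-fluorophenyl in the other. On both sides it sits directly on C6, an atom whose bonds change. In the 2-pyridyl member, the ring nitrogen stands next to the ring carbon bonded to C6. In the 4-fluorophenyl member, the fluorine stands opposite that ring carbon.

The level B3LYP-D3(BJ)/def2-SVP and electronic energy are common to the four reaction energies; one definition serves both members: right-hand side less left-hand side, taken between the separate, relaxed molecules of the two sides; which member has the lower, that is the more negative, reaction energy is said only for differences above 1.0 kcal/mol; in the solvent model no structure is relaxed again: reactants and products stand as optimised in the gas phase.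

For the reaction energy in the gas phase the calculation returns -93.0 kcal/mol for the 2-pyridyl member and -90.8 kcal/mol for the 4-fluorophenyl member; the difference comes to 2.2 kcal/mol, and the lower value belongs to the 2-pyridyl member.

The 2-pyridyl member's reaction energy in a conductor-like polarizable continuum model of acetonitrile amounts to -91.2 kcal/mol, the 4-fluorophenyl member's to -89.9 kcal/mol: a difference of 1.3 kcal/mol, and the 2-pyridyl member lies lower.

The difference, the 4-fluorophenyl member's reaction energy less the 2-pyridyl member's, is what a formal exchange would cost or give: the 4-fluorophenyl member's reaction forwards together with the 2-pyridyl member's backwards.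

As the medium changes, the 2-pyridyl member's reaction energy shifts by +1.8 kcal/mol, the 4-fluorophenyl member's by +0.9 kcal/mol: the difference goes from +2.2 kcal/mol to +1.3 kcal/mol, a change of 0.9 kcal/mol.

Within the class (175 counted pairs from 187 reactions), a reaction energy shifts by 1.0 kcal/mol in the median, a difference by 0.3 kcal/mol (sizes only); eight in ten differences change by 0.6 kcal/mol at most; ranking is possible in the gas phase for 99 pairs: in the conductor-like model of acetonitrile the ranking comes out the same in 87, opposite in none, too close to call in 12; that count includes this pair.

Looking ahead to the next pair of this class, carry the difference in the gas phase over unchanged; eight times out of ten the difference in the conductor-like model of acetonitrile lies within 0.6 kcal/mol of that; the lower member stays the lower in 87 of 99 pairs that can be ranked; single reaction energies are shifted at least twice as much, 1.0 kcal/mol against 0.3 kcal/mol in the median; agreement between the two settings is counted; the accuracy of the continuum model is a separate matter.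

This pair: a change of 0.9 kcal/mol in the difference, outside the 0.6 kcal/mol that covers eight pairs in ten; the 2-pyridyl member stays the lower member, in the gas phase and in the conductor-like model of acetonitrile.

How often such an estimate holds was counted on some computed cases of the class; for further cases it may hold less often.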